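The step is drawn as `CC(N)(O[CH:6](C)C)[C:4](C)=[O:3]>>CC1(N)O[C:6](C)(C)[C:4]1(C)[OH:3]`. C4 is a carbonyl carbon, double-bonded to O3 and bearing a methyl group, and its remaining neighbour is a quaternary carbon that carries a methyl group, an amino group and an ether oxygen. C6 stands on the other side of that ether oxygen: it is the central carbon of an isopropyl group, with two methyl groups and H6 on it. What changes in this step is this: a carbon-carbon bond forms, a hydrogen-oxygen bond forms, a carbon-hydrogen bond breaks and a carbon-oxygen double bond becomes a single bond; the class of this step holds steps that start from one molecule, taken from two public data sets and computed anew, that share one pattern of such changes with it. The sorting looks at the changing bonds and at which of them share an atom, at nothing beyond in the molecule; the members hold up to 10 non-hydrogen atoms. The reactant, `C[C:4](=[O:3])C(C)(N)O[CH:6](C)C`, is an open-chain ketone and isopropyl ether in one molecule, and the product, `C[C:6]1(C)OC(C)(N)[C:4]1(C)[OH:3]`, is an isomer of it. Along the chain of the reactant, two atoms lie between C4 and C6: the quaternary carbon and the ether oxygen. On the side of C6, C6-H6 breaks, and H6 is the only hydrogen whose bonds change. On the side of the carbonyl group, O3-H6 forms and C4-O3 drops to a single bond. C6-C4 is the new bond between the two carbons. It closes a ring of four atoms in the product, made up of three carbons and the ether oxygen. In that ring, C4 bears a hydroxyl group and a methyl group, and C6 bears two methyl groups and no hydrogen. In this class one molecule passes through the saddle point; level, geometries and harmonic frequencies: B3LYP-D3(BJ)/def2-SVP, gas phase; both barriers count from the minimum at the reactant end of the path. To the electronic barrier is added the change in zero-point energy, the energy that a molecule's vibrations keep even at absolute zero. This step's barrier is 83.2 kcal/mol in electronic energy and 79.5 kcal/mol with zero-point energy: a correction of -3.7 kcal/mol. 96 of this class's steps give a median correction of -3.5 kcal/mol; their middle four fifths span -4.5 kcal/mol to -2.6 kcal/mol; the step told here lies inside that range. On a further step of the class take 3.5 kcal/mol off the electronic barrier and keep a margin of 1.0 kcal/mol: that held in at least four of five counted steps. Here: 83.2 kcal/mol less 3.5 kcal/mol leaves 79.7 kcal/mol, against 79.5 kcal/mol computed: 0.2 kcal/mol apart, inside the margin.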